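The groups at the reacting atoms can be read from the drawing: `COC(=O)[C:4](/[CH:8]=[N:7]/c1cccc([N+](=O)[O-])c1)=[N+:5]=[N-:6]>>COC(=O)[c:4]1[cH:8][n:7](-c2cccc([N+](=O)[O-])c2)[n:6][n:5]1`. The step drawn here, read from left to right, is a ring closure of an alpha-diazoimine to a 1,2,3-triazole.

C4 carries the methyl ester group through its carbonyl carbon and is doubly bonded to N5, which is doubly bonded in turn to the terminal nitrogen N6. N5 bears a formal positive charge and N6 a formal negative charge. The remaining neighbour of C4 is C8, a carbon with one hydrogen, and C8 is doubly bonded to the imine nitrogen N7. N7 bears a phenyl ring, and that ring has a nitro group meta to N7. In the reactant the atoms N6, N5, C4, C8 and N7 form an open chain, with N6 and N7 as its two unbonded ends. In the product, N7-N6 forms as the one new bond, and these five atoms make up a five-membered ring. N7 then has three neighbours: C8, N6 and the phenyl carbon. N5 and N6 each have two ring neighbours and no substituent. With the ring written in alternating single and double bonds, N7-C8 and C4-N5 each drop to a single bond and C8-C4 rises to a double bond. The product as drawn has no formal charge on N5 or N6. Reactant and product are isomers: no atom enters or leaves.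

All barriers rest on electronic energies from B3LYP-D3(BJ)/def2-SVP; as its zero a barrier has the reactant at its lowest located minimum; nothing was optimised in a solvent model: the gas-phase geometries are kept, and the energy in such a model is computed on them as they are. This step's barrier is 8.1 kcal/mol in a conductor-like polarizable continuum model of acetonitrile and 7.4 kcal/mol in the SMD (solvation model based on density) continuum model of acetonitrile; that makes a shift of -0.7 kcal/mol. Looking at all 92 counted steps of this class, eight of ten shifts lie from -0.7 kcal/mol to -0.4 kcal/mol, around a median of -0.6 kcal/mol; this step is one of the counted; it lies at the lower edge of that span. Where a further step of this class comes in, the barrier in the conductor-like model of acetonitrile less 0.6 kcal/mol serves as the estimate of the one in the SMD model of acetonitrile; the margin on that is 0.2 kcal/mol, the farthest that the span runs from its median; what the margin covers is the shift's spread among the counted steps, not a model's error. This step's barrier by the rule is 8.1 kcal/mol less 0.6 kcal/mol, which is 7.5 kcal/mol, and the calculation in the SMD model of acetonitrile has 7.4 kcal/mol, a distance of 0.1 kcal/mol, inside the margin; the barrier in the conductor-like model of acetonitrile, left as it is, lies 0.7 kcal/mol from the value computed in the SMD model of acetonitrile.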